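How much does the barrier of this step depend on the kind of calculation, and what do I allow for on a next step of its class?

Let us begin with the groups at the reacting atoms, as they stand in the drawing: `[CH2:9]=[S+:5][O-:4].C[C:7](C)=[CH:3]C(F)F>>C[C:7]1(C)[CH2:9][S:5][O:4][C@@H:3]1C(F)F`. As drawn, from left to right, this step is a 1,3-dipolar cycloaddition of a sulfine (a thiocarbonyl oxide) to an alkene.

Take the sulfine `[CH2:9]=[S+:5][O-:4]` on its own. C9 is a bare methylene end: it carries two hydrogens and is double-bonded to S5. S5 carries the formal positive charge and is singly bonded to O4. O4 carries the formal negative charge and has no further substituent. This molecule therefore offers an open chain of three atoms, with carbon at one end and oxygen at the other.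

The alkene `C[C:7](C)=[CH:3]C(F)F` has its double bond between C7 and C3. C7 bears two methyl groups and no hydrogen. C3 bears one hydrogen and a difluoromethyl group, whose carbon holds two fluorines and a hydrogen.

Now the bonds. Two bonds form: C9-C7 joins the methylene end to the carbon with the two methyl groups, and O4-C3 joins the oxygen to the carbon with the difluoromethyl group. C9-S5 drops to a single bond, and C7-C3 drops to a single bond. S5-O4 is drawn as a single bond on both sides of the arrow.

The product `C[C:7]1(C)[CH2:9][S:5][O:4][C@@H:3]1C(F)F` is a neutral ring of five atoms, in which S5 and O4 no longer carry formal charges. C7 now bears four carbon substituents, and C3, drawn with a defined configuration, bears the new oxygen beside its hydrogen and its difluoromethyl group.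

On geometries from B3LYP-D3(BJ)/def2-SVP throughout: electronic energies in the gas phase, with barriers from the separated molecules. From B3LYP-D3(BJ)/def2-SVP to B3LYP-D3(BJ)/def2-TZVP this step's barrier goes from 9.2 kcal/mol to 18.8 kcal/mol: by +9.6 kcal/mol. For that change the class's median is +9.3 kcal/mol over 423 steps computed alike; eight of ten lie between +7.8 kcal/mol and +11.0 kcal/mol; this step lies inside that span. In eight of ten or more of these steps the class's median, added to the barrier at B3LYP-D3(BJ)/def2-SVP, gave the barrier at B3LYP-D3(BJ)/def2-TZVP to within 1.7 kcal/mol: on a next step of the class computed alike allow for that much. On this step itself 9.2 kcal/mol with the median added gives 18.5 kcal/mol, 0.3 kcal/mol from the 18.8 kcal/mol at B3LYP-D3(BJ)/def2-TZVP: within that allowance.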